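`CC(=O)OC[C:8]#[N+:1][N-:6][C:7](c1ccccc1)=[O:4]`

Notes to self, reacting atoms: C8 carries a methylene whose oxygen is the alcohol side of an acetate ester, and C7 carries a phenyl group and the carbonyl oxygen O4. The whole step as drawn: `CC(=O)OC[C:8]#[N+:1][N-:6][C:7](c1ccccc1)=[O:4]>>CC(=O)OC[c:8]1[n:1][n:6][c:7](-c2ccccc2)[o:4]1`. As drawn, from left to right, this step is a ring closure of an N-acyl nitrile imine to a 1,3,4-oxadiazole.

Left side: an open chain with two formal charges. C8 is triple-bonded to N1, N1 has the formal plus charge, and its neighbour N6 has the formal minus charge. N6 is single-bonded to C7, and C7 is double-bonded to O4. The reacting chain runs C8, N1, N6, C7, O4, with C8 and O4 as its two ends. On the left, C8 has two neighbours, the methylene and N1, and O4 has one, C7.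

Right side: a neutral molecule, with both formal charges gone. It holds a five-membered ring with two nitrogens side by side and one oxygen between two carbons.

The new bond is C8-O4, and it closes the ring. C8 now has three neighbours: the methylene, N1 and O4. O4, a carbonyl oxygen on the left, is the ring oxygen on the right, bonded to both C7 and C8. No two bonded atoms part company in this step, so the drawing has no connection that is gone. What is gone is drawn multiple bonding: C7-O4 drops to a single bond, N6-C7 gains double-bond character, and C8-N1, triple on the left, is a ring bond on the right.

Electronic energies in the gas phase are used throughout; reaction energies are differences between the reactant and the product, each at its lowest located minimum; the two levels differ in how the energy is computed, not in the structures: the geometries are those of B3LYP-D3(BJ)/def2-SVP. The reaction energy of this step is -33.6 kcal/mol at B3LYP-D3(BJ)/def2-SVP, -32.9 kcal/mol at B3LYP-D3(BJ)/def2-TZVP: a shift of +0.7 kcal/mol. For this class (134 counted steps), the median shift is +0.9 kcal/mol and eight of ten fall between +0.1 kcal/mol and +1.4 kcal/mol; this step, one of those counted, lies inside that span. As to a further step of the class, its reaction energy at B3LYP-D3(BJ)/def2-SVP plus 0.9 kcal/mol stands for the one at B3LYP-D3(BJ)/def2-TZVP, with a margin of 0.8 kcal/mol (how far that span reaches from its median); the margin is on the shift between the two levels alone, not on how accurate either level is. Worked on this step, -33.6 kcal/mol plus 0.9 kcal/mol makes -32.7 kcal/mol, where B3LYP-D3(BJ)/def2-TZVP gives -32.9 kcal/mol, a gap of 0.2 kcal/mol, inside the margin. With the geometries unchanged, a better level, ωB97M-V/def2-TZVP, gives this step a reaction energy of -41.9 kcal/mol.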